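`CO[C:8]1=[CH:4][C@@H:3]2[CH:11]=[CH:7][C@@:6]1(C)[O:2][C:10]2=O>>CO[c:8]1[c:6](C)[cH:7][cH:11][cH:3][cH:4]1.O=[C:10]=[O:2]`

`CO[C:8]1=[CH:4][C@H:3]2[C:10](=O)[O:2][C@:6]1(C(F)(F)F)[CH:7]=[CH:11]2>>O=[C:10]=[O:2].CO[c:8]1[c:6](C(F)(F)F)[cH:7][cH:11][cH:3][cH:4]1`

Each of the two reactions drawn here, read from left to right, is a retro-Diels-Alder loss of carbon dioxide from the bicyclic adduct of a 2-pyrone and an alkyne.

Notes to self: the methyl member and the trifluoromethyl member share the same bicyclic core, and the atom labels read the same in both. The skeleton is a six-membered carbon ring spanned by a lactone bridge. The ring runs C3, C4, C8, C6, C7, C11, with double bonds at C4-C8 and C11-C7. The bridgeheads are C3, which carries a hydrogen, and C6. The bridge goes from C6 through O2 to the carbonyl carbon C10 and on to C3. C8 carries a methoxy group. In both members, C3-C10 and C6-O2 break, and no bond forms between atoms that were separate. O2-C10 rises to a double bond. C3-C11, C3-C4, C7-C6 and C6-C8 gain double-bond character.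

The one change is the group on C6: a methyl group in the methyl member, a trifluoromethyl group in the trifluoromethyl member. That group sits directly on a reacting atom, the carbon end of the breaking C6-O2 bond, and C6 is also the direct neighbour of C8. Both members release carbon dioxide, built from C10, O2 and the carbonyl oxygen. The six ring carbons remain as a benzene ring with the methoxy group and the varied group on adjacent carbons: `COc1ccccc1C` from the methyl member, `COc1ccccc1C(F)(F)F` from the trifluoromethyl member.

The barriers are given in electronic energy, all of them at B3LYP-D3(BJ)/def2-SVP; which barrier is the lower is said only for gaps over 1.0 kcal/mol; one set of geometries, from the gas phase, serves both media; a barrier means, for both members, the height above the reactant at its lowest located minimum.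

In the gas phase the calculation gives 13.7 kcal/mol for the methyl member and 17.2 kcal/mol for the trifluoromethyl member; the gap is 3.5 kcal/mol, and the lower barrier is the methyl member's.

The methyl member's barrier stands at 12.8 kcal/mol and the trifluoromethyl member's at 16.5 kcal/mol in a conductor-like polarizable continuum model of toluene; the methyl member's is the lower by 3.7 kcal/mol.

The barriers move by -0.9 kcal/mol for the methyl member and by -0.7 kcal/mol for the trifluoromethyl member between the gas phase and the conductor-like model of toluene; with its sign, as the trifluoromethyl member's barrier less the methyl member's, the gap reads +3.5 kcal/mol and then +3.7 kcal/mol: a move of 0.2 kcal/mol.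

With 329 pairs of 247 reactions of this class counted, a single barrier moves by a median of 0.5 kcal/mol, the gap of a pair by a median of 0.2 kcal/mol, signs left aside; eight of ten gaps stay within 0.4 kcal/mol; where the gap is called in the gas phase, in 129 pairs, the order holds in the conductor-like model of toluene in 115, turns in none and is too close to call in 14; the class's count takes in this pair too.

Should a further pair of this class come up, what the gap is in the gas phase serves as the estimate in the conductor-like model of toluene, and eight of ten stay within 0.4 kcal/mol of that; the barriers themselves move at least twice as far: 0.5 kcal/mol in the median against 0.2 kcal/mol; these numbers leave aside how near the continuum model comes to the truth.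

Worked on this pair: a move of 0.2 kcal/mol, within the allowance of 0.4 kcal/mol; the pair's order holds: the methyl member has the lower barrier in the gas phase and in the conductor-like model of toluene.

How often such an estimate holds was counted on some computed cases of the class; for further cases it may hold less often.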